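In `CC(C)/[CH:7]=[S+:6]/[O-:8].C1CC([CH:1]=[CH2:9])C1>>CC(C)[C@H:7]1[S:6][O:8][CH2:9][C@@H:1]1C1CCC1`, an isopropyl group sits on C7 of the sulfine, and O8 is bonded to S6, which is doubly bonded to C7. On the alkene, a cyclobutyl group sits on C1, and C9 is an unsubstituted methylene end. C7-C1 and O8-C9 are the new bonds, and they close a ring of five atoms that holds C7, S6, O8, C9 and C1. The step drawn here, read from left to right, is a 1,3-dipolar cycloaddition of a sulfine (a thiocarbonyl oxide) to an alkene.

The forecaster reasoned that the dipole was only modestly polarized and the alkene electronically unactivated. It expected no strong acceleration from charge transfer. The branching at C7 and at C1 should raise the barrier a little. The forecaster argued that the carbon-carbon and carbon-sulfur pi bonds would be traded for a carbon-carbon and a carbon-oxygen sigma bond. It reasoned that the formal charge separation of the sulfine would be quenched in the neutral ring. That exchange should be favourable, though the five-membered ring and the adjacent isopropyl and cyclobutyl groups would take some of it back.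

The level is ωB97M-V/def2-TZVP//B3LYP-D3(BJ)/def2-SVP in the gas phase and the energies are given in electronic energy, unless something else is named; a barrier is counted from the separated molecules. How high does the saddle point stand? The calculation gives a barrier of 22.2 kcal/mol in electronic energy above the separated molecules at ωB97M-V/def2-TZVP//B3LYP-D3(BJ)/def2-SVP in the gas phase. The blind forecast of 18.0 kcal/mol for the barrier in electronic energy above the separated molecules at ωB97M-V/def2-TZVP//B3LYP-D3(BJ)/def2-SVP in the gas phase lies 4.2 kcal/mol under the calculated value. A second count of the same saddle point arrives at a barrier of 25.7 kcal/mol in electronic energy above the complex of the two partners at ωB97M-V/def2-TZVP//B3LYP-D3(BJ)/def2-SVP in the gas phase. The two zeros can also be compared at the level on which the structures were optimised. Counted from the complex of the two partners the barrier in electronic energy at B3LYP-D3(BJ)/def2-SVP in the gas phase is 6.6 kcal/mol higher than counted from the separated molecules. Keep basis-set superposition in mind: with a double-zeta basis, partners that sit close use each other's basis functions, so the complex and the saddle point both come out a few kcal/mol too low relative to the separated molecules. Next comes the level of theory, with the saddle point and the minima held fixed. The barrier in electronic energy above the separated molecules in the gas phase, always with the saddle point and the minima on both sides as optimised at B3LYP-D3(BJ)/def2-SVP, comes to 11.1 kcal/mol at B3LYP-D3(BJ)/def2-SVP, 21.9 kcal/mol at B3LYP/6-31G(d), 19.8 kcal/mol at B3LYP-D3(BJ)/def2-TZVP and 22.2 kcal/mol at ωB97M-V/def2-TZVP. Two of these values can be set directly against the first. Set against B3LYP-D3(BJ)/def2-SVP, B3LYP-D3(BJ)/def2-TZVP//B3LYP-D3(BJ)/def2-SVP raises the barrier, counted from the separated molecules, by 8.7 kcal/mol, both in electronic energy in the gas phase. Set against B3LYP-D3(BJ)/def2-SVP, B3LYP/6-31G(d)//B3LYP-D3(BJ)/def2-SVP raises the barrier, counted from the separated molecules, by 10.8 kcal/mol, both in electronic energy in the gas phase.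

The path ends in the ring `CC(C)[C@H]1SOC[C@@H]1C1CCC1`. The step closes with a reaction energy in electronic energy between the minima at the two ends of the path at ωB97M-V/def2-TZVP//B3LYP-D3(BJ)/def2-SVP in the gas phase that comes to -30.8 kcal/mol. The same path has a reaction energy in electronic energy between the minima at the two ends of the path at B3LYP-D3(BJ)/def2-SVP in the gas phase that comes to -37.4 kcal/mol. The calculation further reports a reaction energy in electronic energy between the separate, relaxed molecules of the two sides at ωB97M-V/def2-TZVP//B3LYP-D3(BJ)/def2-SVP in the gas phase that comes to -36.3 kcal/mol. The blind forecast of -30.0 kcal/mol for the reaction energy in electronic energy between the separate, relaxed molecules of the two sides at ωB97M-V/def2-TZVP//B3LYP-D3(BJ)/def2-SVP in the gas phase lies 6.3 kcal/mol over the calculated value.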